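`C=C(C)[N:5]=[C:7]=N.[H][H]`

Let's begin with the bonds. C7-Ha and N5-Hb are the two bonds that form, Hb-Ha breaks, and N5-C7 drops to a single bond. Which molecules are we talking about? You start from `C=C(C)[N:5]=[C:7]=N` and molecular hydrogen, `[H][H]`, and you arrive at `[H]/N=[CH:7]/[NH:5]C(=C)C`. Here is where each hydrogen goes: Hb ends on N5, and Ha ends on C7. Both atoms of the hydrogen molecule land on the two ends of one double bond, in the same step. What about the rest of the molecule? The second double bond at C7, to the terminal nitrogen, stays a double bond in the product, and the alkenyl group on N5 comes through as drawn. At the saddle point, N5, C7, Ha and Hb form a ring of four atoms.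

That saddle point and the minima on both sides were optimised at B3LYP-D3(BJ)/def2-SVP, and every other level here is a single point on those geometries. So what is open? How high is this barrier, and how far does the number differ from level to level? What follows is electronic energy at B3LYP-D3(BJ)/def2-SVP in the gas phase wherever nothing else is named, with each barrier counted from the separated molecules.

Start with the level that keeps the basis set of the geometry's own level. Set against B3LYP-D3(BJ)/def2-SVP, B3LYP/def2-SVP//B3LYP-D3(BJ)/def2-SVP raises the barrier, counted from the separated molecules, by 2.1 kcal/mol, both in electronic energy in the gas phase. What about a different functional and a different basis set at once? Set against B3LYP-D3(BJ)/def2-SVP, M06-2X/def2-TZVP//B3LYP-D3(BJ)/def2-SVP raises the barrier, counted from the separated molecules, by 6.0 kcal/mol, both in electronic energy in the gas phase. One level is left, and it shares its basis set with the one you just saw. Set against B3LYP-D3(BJ)/def2-SVP, ωB97M-V/def2-TZVP//B3LYP-D3(BJ)/def2-SVP raises the barrier, counted from the separated molecules, by 3.4 kcal/mol, both in electronic energy in the gas phase.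

You have the shifts, so how high does the saddle point stand at each level? In the calculation, the barrier in electronic energy above the separated molecules in the gas phase, always with the saddle point and the minima on both sides as optimised at B3LYP-D3(BJ)/def2-SVP, comes to 59.1 kcal/mol at B3LYP-D3(BJ)/def2-SVP, 61.2 kcal/mol at B3LYP/def2-SVP, 65.1 kcal/mol at M06-2X/def2-TZVP and 62.6 kcal/mol at ωB97M-V/def2-TZVP.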